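For the step `C=[C:4]1[O:6][C:7](=O)[C@@:2]1(C)C(=O)N(C)C>>C=[C:4]=[C:2](C)C(=O)N(C)C.O=[C:7]=[O:6]`, how far along its path does the saddle point lie, how does that position go with the reaction energy inside the class and from class to class, and does this step go with its class?

Two bonds have to break, C2-C7 and O6-C4, and two bonds that remain between the same atoms have to change their order: C2-C4 rises to a double bond, and C7-O6 rises to a double bond. As drawn, from left to right, this step is a loss of carbon dioxide from a 4-alkylidene beta-lactone to an allene.

The reactant, `C=[C:4]1[O:6][C:7](=O)[C@@:2]1(C)C(=O)N(C)C`, is a single molecule with a four-membered ring, and that ring runs from C2 to C4, on to O6, on to C7 and back to C2. All four ring bonds have a part in this step: two break and two gain order. C4 carries a methylene end through an exocyclic double bond, and the methylene end stays on C4 in the product. O6 is the ring oxygen, bonded to C4 and to C7. C7 is the carbonyl carbon of the lactone, and it bears a doubly bonded oxygen beside O6. C2 is the quaternary ring carbon and is drawn as a stereocentre. It bears no hydrogen; it carries a methyl group and the dimethylamide group, whose carbonyl carbon is joined directly to C2. The amide nitrogen holds two methyl groups of its own and stands two bonds from C2.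

The step divides this ring into two molecules, and every atom of the reactant ends up in one of them. One product is carbon dioxide, `O=[C:7]=[O:6]`, made of C7, O6 and the carbonyl oxygen of the lactone, with C7 doubly bonded to both oxygens. The other product is the allene `C=[C:4]=[C:2](C)C(=O)N(C)C`, whose chain of three carbons runs from the methylene end through C4 to C2. C4 is the inner carbon of that chain, with a double bond on each side. C2 is its substituted end, and the methyl group and the dimethylamide group remain on it. Counted by neighbours, C2 goes from four to three, C4 from three to two, C7 from three to two and O6 from two to one.

Counted from the minimum at the reactant end of the path, the energies are electronic, at B3LYP-D3(BJ)/def2-SVP in the gas phase; how far a bond has come is measured by the share made of its change in Wiberg bond order from end to end of the path. 45.1 kcal/mol is the barrier, -7.0 kcal/mol the reaction energy. The saddle point has C2-C7 at 1.80 Å (bond order 0.53) and O6-C4 at 2.13 Å (bond order 0.21). There the two breaking bonds have come 60% of their way on the mean; in its class, 39 steps computed alike, the median is 61% and eight of ten lie between 60% and 63%: this step lies at the lower edge of that span, within a point of its end. Cut in two at their median reaction energy, -3.5 kcal/mol, these steps stand so: the more downhill half has its saddle points at a median of 62%, the other half at 61%: within a point of each other: in this class the two halves do not part; this step is of the more downhill half. Beside two other classes computed alike, from the most downhill on, each with its median reaction energy and the median of how far the bonds have come at its saddle points: a 1,3-dipolar cycloaddition of an azomethine ylide to an alkyne, 127 steps: -67.6 kcal/mol, 21%; a [2+2] cycloaddition of two ketenes to a cyclobutane-1,3-dione, 68 steps: -27.8 kcal/mol, 39%; this step's class, 39 steps: -3.5 kcal/mol, 61%. Of every 100 steps of this step's class 0 have the bond in C2-C7's place further along at the saddle point, 97 the one in O6-C4's place, and in 3 the two are level or no call can be made; in this step O6-C4 is the further along. Eight of ten or more of the steps of this step's class keep within 2 points of its median; allow for as much on a next step of the class.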